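Which groups sit on or next to the reacting atoms of `CC(C)(C1CCC1)[C:1]#[CH:3].Cl[B:9](Cl)[Cl:5]>>CC(C)(C1CCC1)/[C:1](=[CH:3]/[Cl:5])[B:9](Cl)Cl`? C3 is the terminal carbon of the alkyne and carries one hydrogen. C1, its partner across the triple bond, carries a carbon that bears two methyl groups and a cyclobutyl ring. That ring has four carbons. The second molecule is boron trichloride, in which B9 carries three chlorines, Cl5 among them.

What class of step is drawn? The step drawn here, read from left to right, is a haloboration of an alkyne, boron and the halogen adding to one side over four centres.

Which bonds are new on the product side, and which bond is gone? C1-B9 and C3-Cl5 are new, and B9-Cl5 is gone: Cl5 passes from boron to C3. C1-C3, a triple bond in the alkyne, is a double bond in the product.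

What does the product carry at these atoms? The two reactant molecules end as one molecule, a chlorinated alkene. C1 bears the dichloroboryl group, whose boron is B9, and the carbon with the two methyl groups and the ring. C3 bears Cl5 and its hydrogen. As drawn, Cl5 and B9 stand cis across the double bond.

One set of geometries, optimised at B3LYP-D3(BJ)/def2-SVP, serves both levels; the energies are electronic, in the gas phase; a reaction energy is the difference between the separate, relaxed molecules of the two sides. This step's reaction energy is -17.0 kcal/mol at B3LYP-D3(BJ)/def2-SVP and -12.6 kcal/mol at B3LYP-D3(BJ)/def2-TZVP: the reaction energy shifts by +4.4 kcal/mol. Over 87 counted steps of this class, the median shift is +3.3 kcal/mol and eight of ten fall between +2.4 kcal/mol and +4.2 kcal/mol; this step is among those counted and lies over that span. As to a further step of the class, add 3.3 kcal/mol to its reaction energy at B3LYP-D3(BJ)/def2-SVP to estimate the one at B3LYP-D3(BJ)/def2-TZVP, give or take 0.9 kcal/mol, that span's farthest reach from its median; the margin tells how well the one level can stand in for the other in this class, not how accurate either is. For this step the rule yields -17.0 kcal/mol plus 3.3 kcal/mol, that is -13.7 kcal/mol; the calculation at B3LYP-D3(BJ)/def2-TZVP has -12.6 kcal/mol, 1.1 kcal/mol away, outside the margin; if the 3.3 kcal/mol is left out, the gap comes to 4.4 kcal/mol.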